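Notes to self on a four-membered ring that splits in two. The reactant is `[H]/N=[C:5]1\[C:7](=O)[NH:3][CH:2]1O`. Reading round the ring as drawn: C2 carries a hydroxyl group and is bonded to N3 and to C5. N3 is an NH and is bonded to C7. C7 carries the ring's doubly bonded oxygen and is bonded to C5. C5 carries an exocyclic imine nitrogen and closes the ring back to C2.

The products are `[H]/[N:3]=[CH:2]/O` and `N=[C:5]=[C:7]=O`. To get there, two opposite ring bonds have to go: C2-C5 breaks and N3-C7 breaks. The other two ring bonds stay and end up inside the fragments. C2-N3 rises to a double bond in the hydroxy imine fragment. C7-C5 rises to a double bond in the cumulene fragment. The reacting atoms at the saddle point form a ring of four atoms.

How high is the barrier for pulling this ring apart, if nothing is known yet about this molecule itself? The only handle is a set of related reactions.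

The class is defined by the bonds that break and change their bond order (C2-C5 and N3-C7 break, and C7-C5 and C2-N3 change their bond order), by one reactant molecule and by the RGD1 data set, computed anew at B3LYP-D3(BJ)/def2-SVP; nothing else is shared by rule. The numbers of the class are counted over the 40 reactions of this class from the RGD1 data set that we have computed anew, each with a path of our own that joins its two ends.

Energy convention for these notes: barriers are counted from the minimum at the reactant end of the path; unless something else is named they are given in electronic energy, in the gas phase, at ωB97M-V/def2-TZVP//B3LYP-D3(BJ)/def2-SVP.

The anchor from that set is a median barrier of the class of 51.0 kcal/mol in electronic energy above the minimum at the reactant end of the path. Toward the bottom of the spread stands a 10th-percentile barrier of the class of 37.8 kcal/mol. For the energy change across the path, the same set has a median reaction energy of the class of 22.0 kcal/mol in electronic energy.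

Now the estimate for my reaction: the class card's estimate of 50.1 kcal/mol for the barrier in electronic energy above the minimum at the reactant end of the path at ωB97M-V/def2-TZVP//B3LYP-D3(BJ)/def2-SVP in the gas phase, made without this reaction, came out 18.0 kcal/mol too low. How good is this kind of estimate across the set? The check yields a mean absolute error of 11.5 kcal/mol for the card's own estimate of the barrier in electronic energy (the median of the other members), each member left out in turn. In the same check, for 5% of the members the left-out estimate lies within two kcal/mol of the calculated barrier.

Then the reaction's own numbers. The saddle point search finds a 68.1 kcal/mol barrier in electronic energy above the minimum at the reactant end of the path at ωB97M-V/def2-TZVP//B3LYP-D3(BJ)/def2-SVP in the gas phase. Going on to the two fragments costs a reaction energy of 52.4 kcal/mol in electronic energy between the minima at the two ends of the path at ωB97M-V/def2-TZVP//B3LYP-D3(BJ)/def2-SVP in the gas phase. Where along the path does the saddle point lie? In the calculation, this is a late transition state.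

Finally the lengths of the two breaking bonds. The spread in the set is marked by a 90th-percentile C2-C5 length of 2.57 Å at the transition states of the class and by a 10th-percentile N3-C7 length of 1.61 Å. What did the card say for this reaction? For one bond, the class card's estimate of 1.85 Å for C2-C5 at the transition state, made without this reaction, came out 0.53 Å too short. For the other bond, the class card's estimate of 2.26 Å for N3-C7 at the transition state, made without this reaction, came out 0.38 Å too long. The optimised saddle point itself has 2.38 Å for C2-C5 and 1.88 Å for N3-C7 at the transition state.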